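Bonds to account for in `CC(C)(C)O[C:8](=[CH2:2])[CH2:4][Se@@:9](C)=[O:6]>>CC(C)(C)O[C:8]([CH2:2][O:6][Se:9]C)=[CH2:4]`: C2-O6 forms and C4-Se9 breaks. The step drawn here, read from left to right, is a [2,3]-sigmatropic rearrangement of an allylic sulfoxide or selenoxide (the Mislow-Evans type). The reactant is an allyl methyl selenoxide with a tert-butoxy group on the middle carbon of the allyl unit. Atom by atom: C8 carries the ether oxygen of that group, a double bond to the methylene C2 and a single bond to the methylene C4. C4 is bonded to Se9, and Se9 carries a methyl group and the doubly bonded O6, with its configuration drawn as defined. The product is a selenenate ester, with O6 bonded to C2 and to Se9. Se9 has two neighbours there, O6 and the methyl carbon, and no stereo mark. C8-C4 rises to a double bond, C2-C8 drops to a single bond, and Se9-O6 drops to a single bond. C4 is the terminal methylene of the product's alkene. At the saddle point, C2, C8, C4, Se9 and O6 form a ring of five atoms. Each barrier stands above the reactant at its lowest located minimum; the structures are the gas-phase ones throughout, and a solvent model is laid on them in single-point calculations; the level is B3LYP-D3(BJ)/def2-SVP throughout, and the kind of energy is electronic. For this step the calculation gives a barrier of 13.4 kcal/mol in the gas phase and of 14.9 kcal/mol in a conductor-like polarizable continuum model of toluene; the shift with the change of medium is +1.5 kcal/mol. Looking at all 157 counted steps of this class, the median shift of the barrier is +1.5 kcal/mol; eight of ten lie between +1.0 kcal/mol and +1.8 kcal/mol; this step belongs to those counted and lies within that span. As for a further step of this class, to get the barrier in the conductor-like model of toluene, add 1.5 kcal/mol to the one in the gas phase; the margin on that is 0.5 kcal/mol, the farthest that the span runs from its median; such a margin leaves the continuum model's own error aside. Put to this step, the rule gives 13.4 kcal/mol plus 1.5 kcal/mol, or 14.9 kcal/mol: to the tenth the barrier computed in the conductor-like model of toluene; with nothing added the gap would be 1.5 kcal/mol. B3LYP-D3(BJ)/def2-SVP puts this step's gas-phase barrier too low: on the same geometries ωB97M-V/def2-TZVP gives 23.6 kcal/mol.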